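In `c1ccc([C:1]#[N+:2][N-:6][CH:4]=[CH2:8])cc1>>c1ccc([C:1]2=[N:2][N:6]=[CH:4][CH2:8]2)cc1`, a phenyl group sits on C1, the carbon at one end of the reacting chain, while C8, at the other end, is an unsubstituted methylene end and C4 next to it carries one hydrogen. N2 bears the formal positive charge and N6 the formal negative charge. As drawn, from left to right, this step is a 1,5-electrocyclisation of an N-vinyl nitrile imine. The drawing shows one new bond, C1-C8, and it closes a ring. N6-C4 rises to a double bond, and C4-C8 drops to a single bond. C1-N2 is drawn triple on the left and double on the right. The product is a five-membered ring with two adjacent nitrogen atoms, and it carries no formal charges. Three questions stay open from the drawing. How long is the new bond at the transition state, and how far have the bonds along the chain moved there? Does charge shift at the two carbon ends on the way to that point? How high is the climb, and where does the step end?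

The optimised transition state, which has a single imaginary frequency of 442i cm-1, shows C1-C8 measuring 2.39 Å at the transition state, beside C1-C8 measuring 1.51 Å at the product end of the path. Bond orders are Wiberg bond orders in the IAO basis and charges are IAO charges, at B3LYP-D3(BJ)/def2-SVP. The new link carries a C1-C8 bond order of 0.33 at the transition state, and C1-C8 has covered 28% of the way to its product bond order. Along the chain, the same structure has an N6-C4 bond order of 1.36, a C4-C8 bond order of 1.56 and a C1-N2 bond order of 1.98. The bond between the two nitrogen atoms carries an N6-N2 bond order of 1.34. The saddle point is early, and along the path the bonds change in one stage. At the phenyl-bearing end, the calculation has C1 with a charge of 0.05 e at the reactant end of the path and C1 with a charge of 0.05 e at the transition state. The methylene end has C8 with a charge of -0.38 e at the reactant end of the path and C8 with a charge of -0.37 e at the transition state.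

The energies come next. What follows is electronic energy at ωB97M-V/def2-TZVP on geometries from B3LYP-D3(BJ)/def2-SVP in the gas phase wherever nothing else is named, with each barrier counted from the reactant at its lowest located minimum. Reaching the transition state takes a 13.5 kcal/mol barrier in electronic energy above the reactant at its lowest located minimum at ωB97M-V/def2-TZVP//B3LYP-D3(BJ)/def2-SVP in the gas phase. The whole step comes out with a reaction energy of -49.7 kcal/mol in electronic energy between the separate, relaxed molecules of the two sides at ωB97M-V/def2-TZVP//B3LYP-D3(BJ)/def2-SVP in the gas phase.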